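`CC[NH+:8](CC)[BH3-:9].C[N:7]=[CH2:3]`

Two ethyl groups sit on N8 and one methyl group sits on N7 in the reaction as drawn, `CC[NH+:8](CC)[BH3-:9].C[N:7]=[CH2:3]>>CC[N:8](CC)[BH2:9].C[NH:7][CH3:3]`. The step drawn here, read from left to right, is a transfer of two hydrogens from an amine borane to an imine. On the left, N8 also carries H8 and B9, and B9 carries H9 and two further hydrogens; N8 is drawn with a formal plus charge, B9 with a formal minus charge. In the imine, C3 is a methylene end, double-bonded to N7. H8 passes from N8 to N7: H8-N8 breaks and H8-N7 forms. H9 passes from B9 to C3: B9-H9 breaks and H9-C3 forms. The formal charges on N8 and B9 are gone on the right. C3-N7 drops to a single bond, and C3 becomes a methyl group on N7. Every barrier is taken from the separated molecules; one level serves throughout, B3LYP-D3(BJ)/def2-SVP, and the energies are electronic; the structures are the gas-phase ones throughout, and a solvent model is laid on them in single-point calculations. This step has a barrier of 6.0 kcal/mol in the gas phase and one of 10.1 kcal/mol in a conductor-like polarizable continuum model of toluene; that makes a shift of +4.1 kcal/mol. Looking at all 117 counted steps of this class, the same change of medium shifts the barrier by +5.2 kcal/mol in the median, and by +3.7 kcal/mol to +6.1 kcal/mol in eight of ten; this step, itself counted, lies within that span. With a further step of the class in view, add 5.2 kcal/mol to the value in the gas phase, and the result estimates that step's barrier in the conductor-like model of toluene, the margin being 1.5 kcal/mol, the farthest that the span runs from its median; the margin is as wide as the shift scatters in the class and says nothing of a model's accuracy. For the step at hand, 6.0 kcal/mol plus 5.2 kcal/mol gives 11.2 kcal/mol; the barrier computed in the conductor-like model of toluene is 10.1 kcal/mol, a distance of 1.1 kcal/mol, inside the margin; had nothing been added, 4.1 kcal/mol would lie between the two. B3LYP-D3(BJ)/def2-SVP puts this step's gas-phase barrier too low: on the same geometries ωB97M-V/def2-TZVP gives 14.5 kcal/mol.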